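Which bonds have to be made and broken, atom by atom, in `CC(=O)[N-:9][N+:4](C)=[CH2:1].Cl[C:6]#[CH:7]>>CC(=O)[N:9]1[N:4](C)[CH2:1][CH:7]=[C:6]1Cl`?

The step drawn here, read from left to right, is a 1,3-dipolar cycloaddition of an azomethine imine to an alkyne.

Two bonds have to be made, C1-C7 and N9-C6, and no bond is broken as drawn. The azomethine imine is a chain of three atoms: C1, N4 and N9. C1 is a methylene end, doubly bonded to N4. N4 carries a methyl group and the formal positive charge. N9, bonded to N4, carries an acetyl group and the formal negative charge. The alkyne is chloroacetylene: C6 bears the chlorine, C7 bears the hydrogen, and C7-C6 is a triple bond. As drawn, the methylene end C1 joins the hydrogen-bearing C7, and the negatively charged N9 joins the chlorine-bearing C6. In the product, C1-N4 drops to a single bond, C7-C6 is a double bond, and neither nitrogen carries a formal charge. The product contains a five-membered ring made up of N9, N4, C1, C7 and C6.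

One level serves throughout, B3LYP-D3(BJ)/def2-SVP, and the energies are electronic; the geometries are those optimised in the gas phase, and a solvent model enters by single-point energies on them; the zero of every barrier is the separated molecules. This step has a barrier of 7.9 kcal/mol in the gas phase and one of 8.9 kcal/mol in a conductor-like polarizable continuum model of toluene: the change of medium shifts the barrier by +1.0 kcal/mol. Among the steps counted for the class, 187 in all, the same change of medium shifts the barrier by +1.7 kcal/mol in the median, and by +1.0 kcal/mol to +3.0 kcal/mol in eight of ten; this step belongs to those counted and lies at the lower edge of that span. With a further step of the class in view, add 1.7 kcal/mol to its barrier in the gas phase to estimate the one in the conductor-like model of toluene; the margin on that is 1.3 kcal/mol (so far does the span reach from its median); what the margin covers is the shift's spread among the counted steps, not a model's error; at 1.3 kcal/mol the margin is over half of the median's 1.7 kcal/mol: the rule says which way the barrier shifts rather than how far. Taking this step as the case, 7.9 kcal/mol plus 1.7 kcal/mol is 9.6 kcal/mol; the calculation in the conductor-like model of toluene gives 8.9 kcal/mol, a distance of 0.7 kcal/mol, inside the margin; without the 1.7 kcal/mol of the rule the gap is 1.0 kcal/mol.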